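What does each level of theory do to the barrier of the step `[CH2:5]=[CH:9][CH:8]=[CH2:1].O=C[C:3](F)=[CH2:7]>>O=C[C@@:3]1(F)[CH2:1][CH:8]=[CH:9][CH2:5][CH2:7]1`, with the structures taken from one optimisation?

The ring of atoms in which the bonds change holds six atoms at the saddle point: C1, C8, C9, C5, C7 and C3. The diene `[CH2:5]=[CH:9][CH:8]=[CH2:1]` ends in C1 and C5. The dienophile `[CH2:7]=[C:3](F)C=O` offers the methylene end C7 and C3, which carries the fluorine and the formyl group. C5-C7 and C1-C3 are the two new bonds. C5-C9, C8-C1 and C7-C3 each drop to a single bond, and C9-C8 gains double-bond character. The saddle point is endo, with the formyl group s-cis to the C7-C3 double bond. The step drawn here, read from left to right, is a Diels-Alder reaction.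

The saddle point and the minima on both sides were optimised at B3LYP-D3(BJ)/def2-SVP, and every other level is a single point on those structures. What does each single point do to the barrier? How high does the barrier stand at each level? What reaction energy belongs to each level? Energies are given in electronic energy at B3LYP-D3(BJ)/def2-SVP in the gas phase and a barrier is counted from the separated molecules, unless something else is named.

Two of the single points change the basis set alone. With the first, going from B3LYP-D3(BJ)/def2-SVP to B3LYP-D3(BJ)/6-31G(d)//B3LYP-D3(BJ)/def2-SVP, in electronic energy in the gas phase, moves the barrier, counted from the separated molecules, by 0.6 kcal/mol: the two values count as about the same. With the second, going from B3LYP-D3(BJ)/def2-SVP to B3LYP-D3(BJ)/def2-TZVP//B3LYP-D3(BJ)/def2-SVP, in electronic energy in the gas phase, raises the barrier, counted from the separated molecules, by 3.5 kcal/mol. A third single point keeps the basis set of the optimisation and changes the density functional. With it, going from B3LYP-D3(BJ)/def2-SVP to PBE0-D3(BJ)/def2-SVP//B3LYP-D3(BJ)/def2-SVP, in electronic energy in the gas phase, lowers the barrier, counted from the separated molecules, by 1.8 kcal/mol. The last two pair another density functional with two further basis sets. With the first of these, going from B3LYP-D3(BJ)/def2-SVP to ωB97X-D/6-311+G(d,p)//B3LYP-D3(BJ)/def2-SVP, in electronic energy in the gas phase, raises the barrier, counted from the separated molecules, by 6.2 kcal/mol. With the second of these, going from B3LYP-D3(BJ)/def2-SVP to ωB97X-D/def2-TZVP//B3LYP-D3(BJ)/def2-SVP, in electronic energy in the gas phase, raises the barrier, counted from the separated molecules, by 7.7 kcal/mol.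

How high, then, does the barrier stand at each level, starting from the level of the optimisation? With the saddle point and the minima on both sides kept as optimised at B3LYP-D3(BJ)/def2-SVP, the barrier in electronic energy above the separated molecules in the gas phase comes to 9.6 kcal/mol at B3LYP-D3(BJ)/def2-SVP, 9.0 kcal/mol at B3LYP-D3(BJ)/6-31G(d), 13.1 kcal/mol at B3LYP-D3(BJ)/def2-TZVP, 7.8 kcal/mol at PBE0-D3(BJ)/def2-SVP, 15.8 kcal/mol at ωB97X-D/6-311+G(d,p) and 17.3 kcal/mol at ωB97X-D/def2-TZVP.

Now the two ends of the step. On the product side stands `O=C[C@@:3]1(F)[CH2:1][CH:8]=[CH:9][CH2:5][CH2:7]1`, a six-membered ring as drawn, with the double bond at C9-C8 and with C3 bearing the fluorine and the formyl group. The step comes with a -47.3 kcal/mol reaction energy between the separate, relaxed molecules of the two sides, in electronic energy at B3LYP-D3(BJ)/def2-SVP in the gas phase. The first single point assigns it a -47.4 kcal/mol reaction energy between the separate, relaxed molecules of the two sides, in electronic energy at B3LYP-D3(BJ)/6-31G(d)//B3LYP-D3(BJ)/def2-SVP in the gas phase. Next comes a -40.5 kcal/mol reaction energy between the separate, relaxed molecules of the two sides, in electronic energy at B3LYP-D3(BJ)/def2-TZVP//B3LYP-D3(BJ)/def2-SVP in the gas phase. The third single point brings a -57.3 kcal/mol reaction energy between the separate, relaxed molecules of the two sides, in electronic energy at PBE0-D3(BJ)/def2-SVP//B3LYP-D3(BJ)/def2-SVP in the gas phase. The last pair opens with a -50.2 kcal/mol reaction energy between the separate, relaxed molecules of the two sides, in electronic energy at ωB97X-D/6-311+G(d,p)//B3LYP-D3(BJ)/def2-SVP in the gas phase. It closes with a -48.2 kcal/mol reaction energy between the separate, relaxed molecules of the two sides, in electronic energy at ωB97X-D/def2-TZVP//B3LYP-D3(BJ)/def2-SVP in the gas phase.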